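`Brc1ccc([C:7](c2ccc(Br)cc2)=[O+:2][O-:5])cc1.[NH3:6]`

The question is which bonds are new, which are gone and what stands at the reacting atoms when ammonia adds to the molecule drawn here.

Two para-bromophenyl rings sit on C7 of `Brc1ccc([C:7](c2ccc(Br)cc2)=[O+:2][O-:5])cc1`, each joined to C7 through one ring carbon, with the bromine on the ring carbon opposite. C7 also bears O2 through a drawn double bond. O2 carries a formal positive charge and is joined to O5, a terminal oxygen with a formal negative charge. The other reactant, `[NH3:6]`, is neutral ammonia, in which N6 bears H6 and two further hydrogens. The product side is one neutral molecule, `Brc1ccc([C:7](c2ccc(Br)cc2)([O:2][OH:5])[NH2:6])cc1`, with no formal charges. The step drawn here, read from left to right, is an addition of an N-H bond across a carbonyl oxide.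

On the product side two bonds are new. C7-N6 forms, which puts the nitrogen of ammonia on the carbon that bore the double bond. O5-H6 forms at the terminal oxygen. One bond is gone: N6-H6 breaks, and H6 passes from N6 to O5. C7-O2 drops to a single bond. In the product C7 has four single-bonded neighbours: N6, O2 and one carbon from each ring. N6 now bears two hydrogens as an amino group on C7. O2 links C7 to O5, and O5 ends that chain with the former H6.

The geometries come from B3LYP-D3(BJ)/def2-SVP and stay the same at both levels; a reaction energy is the difference between the separate, relaxed molecules of the two sides; all energies are electronic energies in the gas phase. At B3LYP-D3(BJ)/def2-SVP this step's reaction energy is -40.5 kcal/mol; at B3LYP-D3(BJ)/def2-TZVP it is -32.5 kcal/mol, a shift of +8.0 kcal/mol. In this class, with 41 steps counted, shifts run from +7.1 kcal/mol to +9.2 kcal/mol in eight cases of ten, with a median of +8.1 kcal/mol; among those counted, this step lies inside that span. Given a further step of the class, the class's rule gives that step's reaction energy at B3LYP-D3(BJ)/def2-TZVP as the one at B3LYP-D3(BJ)/def2-SVP plus 8.1 kcal/mol; 1.1 kcal/mol is the margin, that span's farthest reach from its median; such a margin covers the move from one level to the other and says nothing of the error left at the second. Applied to this step, the rule turns -40.5 kcal/mol into -32.4 kcal/mol (plus 8.1 kcal/mol), where B3LYP-D3(BJ)/def2-TZVP gives -32.5 kcal/mol, a gap of 0.1 kcal/mol, inside the margin; the rule aside, 8.0 kcal/mol separates the value at B3LYP-D3(BJ)/def2-SVP from the value at B3LYP-D3(BJ)/def2-TZVP. With the geometries unchanged, a better level, ωB97M-V/def2-TZVP, gives this step a reaction energy of -44.2 kcal/mol.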